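`C=C[C:5](C(=O)OC)=[N+:2]=[N-:7].N#CC[C:4]#[CH:9]`

The ring to watch has five atoms, C5, N2, N7, C4 and C9, and they come from this reaction: `C=C[C:5](C(=O)OC)=[N+:2]=[N-:7].N#CC[C:4]#[CH:9]>>C=C[C@:5]1(C(=O)OC)[N:2]=[N:7][C:4](CC#N)=[CH:9]1`. The left-hand molecule is a diazo compound. C5 is the diazo carbon, N2 is the middle nitrogen with the formal plus charge, and N7 is the end nitrogen with the formal minus charge. C5 carries a vinyl group and a methyl ester group as well. The right-hand molecule is a terminal alkyne. C9 is its end carbon and holds a hydrogen, while C4 is the inner alkyne carbon and holds a methylene group that carries a cyano group. Two bonds form: C5-C9 joins the diazo carbon to the end carbon of the alkyne, and N7-C4 joins the end nitrogen to the inner alkyne carbon. C5-N2 drops to a single bond, and the C9-C4 triple bond drops to a double bond. The product has a new five-membered ring: C5 now has four single bonds and is a stereocentre as drawn, N2 and N7 have lost their formal charges, and C4 and C9 are the alkene carbons of the ring. This reaction's class has a card (the numbers of one class's reactions, counted together), which rests on 31 reactions of our own computing; each is, as drawn, a 1,3-dipolar cycloaddition of a diazo compound to an alkyne; all of them pair a diazo compound with a terminal alkyne; of each the card counts the path that bonds the substituted carbon of the alkyne to the nitrogen end of the dipole. All energies here are electronic, at ωB97M-V/def2-TZVP//B3LYP-D3(BJ)/def2-SVP in the gas phase, and a barrier is measured from the separated molecules. The barriers on the card centre on a median of 15.5 kcal/mol and, for eight of ten, stay between 10.4 kcal/mol and 18.7 kcal/mol. Estimating each member by the median of all the others gives a mean absolute error of 2.5 kcal/mol, and 55% of the members come out within two kcal/mol. The card's estimate for this reaction, made without it, comes to 15.4 kcal/mol. Calculated, this reaction's barrier is 18.3 kcal/mol. The range of eight in ten of the card's barriers has this one inside it. The estimate came out 2.9 kcal/mol too low, a miss about as large as the card's mean error of 2.5 kcal/mol. At the saddle point, eight of ten of the card's reactions show C5-C9 at 2.17 Å to 2.25 Å; estimate 2.22 Å, calculation 2.23 Å; eight of ten of the card's reactions show N7-C4 at 2.26 Å to 2.41 Å; estimate 2.36 Å, calculation 2.19 Å.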